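How close did a forecast made from the drawn structures alone come to the barrier and the transition state of this step?

Let us start with what the forecaster had in front of it. It could see the structures of the two molecules, the bonds that change, the level of theory, the medium and what was asked. It could see no number of the calculation: no energy, no distance and no bond order. You can stand in the same place. Here is the reaction as drawn: `CCC[NH2+:6][BH3-:7].FC(F)C[CH:5]=[O:2]>>CCC[NH:6][BH2:7].FC(F)C[CH2:5][OH:2]`.

As drawn, from left to right, this step is a transfer of two hydrogens from an amine borane to a carbonyl group.

Partner A is `[BH3-:7][NH2+:6]CCC`, which bears H6, H7, N6 and B7, and partner B is `[O:2]=[CH:5]CC(F)F`, which bears O2 and C5.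

Read the labels slowly. In partner A, N6 carries the propyl chain and H6, B7 carries H7 and two further hydrogens, and N6 is joined to B7. In partner B, C5 and O2 form the carbonyl group, and one methylene group links C5 to the difluoromethyl group. On the right of the arrow, O2 carries the former H6 and C5 carries the former H7. Two bonds form, H6-O2 and H7-C5, and two bonds break, H6-N6 and B7-H7.

The forecaster pictured H7 moving as a hydride to C5 and H6 moving as a proton to O2 in a cyclic transfer. It reasoned that the propyl group on nitrogen would push electron density toward boron and make H7 more willing to leave. It reasoned that the difluoromethyl group would pull electrons away from the carbonyl group and make C5 more electrophilic. The forecaster concluded that this activated carbonyl should bring the barrier down against a plain alkyl aldehyde. It expected B7-H7 to be stretched at the transition state. It expected H7-C5 to stand somewhat longer there than in the finished product. The forecaster thought that both partial bonds would have come to about the middle of their change. The forecaster concluded that the transition state of this exothermic step should be central.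

Now we can open the calculation. Unless something else is named, barriers are counted from the complex of the two partners and given in electronic energy, in the gas phase, at ωB97M-V/def2-TZVP//B3LYP-D3(BJ)/def2-SVP. The saddle point of the step carries a single imaginary frequency of 494i cm-1, and along the path the bonds change in one stage. The whole step comes with a -19.3 kcal/mol reaction energy between the minima at the two ends of the path, in electronic energy at ωB97M-V/def2-TZVP//B3LYP-D3(BJ)/def2-SVP in the gas phase. The height of the climb is the next question. The barrier in electronic energy above the complex of the two partners in the gas phase, always with the saddle point and the minima on both sides as optimised at B3LYP-D3(BJ)/def2-SVP, comes to 9.0 kcal/mol at B3LYP-D3(BJ)/def2-SVP, 12.1 kcal/mol at M06-2X/6-31G(d), 6.9 kcal/mol at PBE0-D3(BJ)/def2-TZVP, 10.2 kcal/mol at ωB97X-D/def2-SVP and 12.7 kcal/mol at ωB97M-V/def2-TZVP. The blind forecast of 21.0 kcal/mol for the barrier in electronic energy above the complex of the two partners at ωB97M-V/def2-TZVP//B3LYP-D3(BJ)/def2-SVP in the gas phase came out 8.3 kcal/mol too high.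

Now to the geometry, and to the hydrogen that leaves boron. The calculation shows a B7-H7 distance of 1.23 Å at the reactant end of the path and a B7-H7 distance of 1.39 Å at the transition state. The forecast of 1.38 Å for B7-H7 came out 0.01 Å too short, which counts as a hit. On the carbon side, the optimised structures have an H7-C5 distance of 1.10 Å at the product end of the path and an H7-C5 distance of 1.35 Å at the transition state. The forecast of 1.40 Å for H7-C5 came out 0.05 Å too long, which counts as a hit. The other hydrogen needs a look too. On nitrogen, H6 has an H6-N6 distance of 1.03 Å at the reactant end of the path and an H6-N6 distance of 1.12 Å at the transition state. On oxygen, the same hydrogen shows an H6-O2 distance of 1.41 Å and an H6-O2 distance of 0.97 Å at the product end of the path.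

What does it cost to bring the two partners into these shapes? The electronic distortion energy of partner B at B3LYP-D3(BJ)/def2-SVP in the gas phase, 16.1 kcal/mol, is smaller than that of partner A, 19.2 kcal/mol. Set against both stands an electronic interaction energy of -40.4 kcal/mol between the two distorted partners at the transition state at B3LYP-D3(BJ)/def2-SVP in the gas phase. The frontier orbitals can be read next. The calculation places the HOMO of partner A at -7.3 eV at B3LYP-D3(BJ)/def2-SVP and the LUMO of partner A at 0.4 eV at B3LYP-D3(BJ)/def2-SVP. For the other molecule it places the HOMO of partner B at -7.6 eV at B3LYP-D3(BJ)/def2-SVP and the LUMO of partner B at -1.2 eV at B3LYP-D3(BJ)/def2-SVP. The gap from the HOMO of partner B to the LUMO of partner A at B3LYP-D3(BJ)/def2-SVP, 8.0 eV, is larger than the gap from the HOMO of partner A to the LUMO of partner B at B3LYP-D3(BJ)/def2-SVP, 6.0 eV.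

The motion over the saddle point can be read from the imaginary mode. H7-C5 makes up 39% of the stretching of the four forming and breaking bonds in the imaginary mode, and H6-O2 makes up 31% of the stretching of the four forming and breaking bonds in the imaginary mode. B7-H7 makes up 17% of the stretching of the four forming and breaking bonds in the imaginary mode, and H6-N6 makes up 13% of the stretching of the four forming and breaking bonds in the imaginary mode.

That leaves the look of the transition state, which needs one more convention. The bond orders are of Wiberg's kind, in the IAO basis and the charges are IAO charges, at B3LYP-D3(BJ)/def2-SVP. The bonds around H7 show H7-C5 with a bond order of 0.46 at the transition state and B7-H7 with a bond order of 0.48. Those around H6 show H6-O2 with a bond order of 0.26 and H6-N6 with a bond order of 0.63. The bonds between heavy atoms show C5-O2 with a bond order of 1.36 and B7-N6 with a bond order of 0.91. Measured against each bond's own change, B7-H7 stands at 50% of its change in bond order, and H7-C5 stands at 48% of its change in bond order. Around H6, H6-O2 stands at 30% of its change in bond order, and H6-N6 stands at 29% of its change in bond order. The four forming and breaking bonds have made 39% of their change in bond order on average. The same structure has a synchronicity of 0.83 at the transition state. The blind forecast that the transition state would be central does not hold: this is an early transition state.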